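Look at the reactant `C[C:3]#[C:2][C@H:6]1C[NH:9]1` and take stock of what sits where. You see a ring of three atoms: the nitrogen N9, which carries a hydrogen, the carbon C6 and one methylene carbon. C6 also carries an alkynyl arm, in which C2 is joined to C6 and triply bonded to C3. C3 ends the arm with a methyl group. Now the product, `C[C:3]1=[C:2]=[CH:6]C[NH:9]1`. Here N9 belongs to a ring of five atoms that contains C3, C2, C6 and the same methylene carbon. What has to happen to the bonds? C6-N9 breaks and C3-N9 forms. C3-C2 drops to a double bond, and C2-C6 rises to a double bond, so C2 ends up between two cumulated double bonds inside the ring. The reacting atoms N9, C6, C2 and C3 form a ring of four atoms at the transition state.

What would somebody say who saw only these drawings? The forecaster reasoned that opening the small ring is the easy part, so it expected C6-N9 to give way before C3-N9 closes. It thought that the alkynyl arm could take up whatever character develops on C6. The forecaster argued that the new bond forces a bent allene into a small ring, so that this bond should close only once the heavy atoms have swung round. The forecaster therefore expected that the path would run in two stages, with an opening and then a closure. The forecaster assumed that the product lies high above the reactant, and it expected a late transition state for that reason. A large barrier was expected on the same grounds.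

Now walk along the path with me. Two conventions come ahead of the numbers. One concerns the bonds: bond orders are Wiberg bond orders in the IAO basis and charges are IAO charges. The other concerns the energies: the level is B3LYP-D3(BJ)/def2-SVP in the gas phase and the energies are given in electronic energy, unless something else is named; a barrier is counted from the minimum at the reactant end of the path.

Where do the atoms stand at the start of the stretch? Keep your eye on N9 and its two carbon partners: at 1% of the stretch of the path in which the bonds change the electronic energy at B3LYP-D3(BJ)/def2-SVP in the gas phase is 60.6 kcal/mol above the minimum at the reactant end of the path, with C3-N9 at 2.48 Å (bond order 0.02), C6-N9 at 1.62 Å (0.84).

Next, look for the top of the profile. The transition state lies at 39% of the stretch of the path in which the bonds change. On its position, the blind forecast that the transition state would be late does not hold: judged by how far the bond changes have come, the transition state is central.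

How high is that top? The calculation finds a barrier in electronic energy above the minimum at the reactant end of the path at B3LYP-D3(BJ)/def2-SVP in the gas phase that comes to 78.4 kcal/mol. Single points on the same geometries yield a barrier in electronic energy above the minimum at the reactant end of the path at ωB97M-V/def2-TZVP//B3LYP-D3(BJ)/def2-SVP in the gas phase that comes to 79.3 kcal/mol. As for the height, the blind forecast of 46.0 kcal/mol for the barrier in electronic energy above the minimum at the reactant end of the path at B3LYP-D3(BJ)/def2-SVP in the gas phase was 32.4 kcal/mol too low.

Move past the top and ask again which carbon N9 is attached to: at 49% of the stretch of the path in which the bonds change the electronic energy at B3LYP-D3(BJ)/def2-SVP in the gas phase is 75.5 kcal/mol above the minimum at the reactant end of the path, with C3-N9 at 2.01 Å (bond order 0.54), C6-N9 at 2.09 Å (0.15).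

Do the two bonds to nitrogen change one after the other? C6-N9 is half changed at 24% of the stretch of the path in which the bonds change, and C3-N9 is half changed at 61% of that stretch. The sequence: the blind forecast that C6-N9 would change before C3-N9 along the path holds: along the path C6-N9 changes before C3-N9.

One question remains, and it concerns the shape of the path. The forecast that the path would run in two stages does not hold: along the path the bonds change in one stage.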